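Exam question: in the step `C=C(NC(C)=O)/[CH:3]=[CH:7]\[CH:2]=[CH:8]/[CH3:9]>>C=C(NC(C)=O)[CH2:3]/[CH:7]=[CH:2]\[CH:8]=[CH2:9]`, what does H9 do on its way from C9 to C3, where on the path does the transition state lie, and how high is the barrier?

At the reactant end of the path the molecule is `C=C(/[CH:3]=[CH:7]\[CH:2]=[CH:8]/[CH3:9])NC(C)=O`. Its reacting chain runs through C3, C7, C2, C8 and C9, which makes five carbons in a row. C3 and C7 share a double bond, C7 and C2 a single bond, C2 and C8 a double bond, and C8 and C9 a single bond. C9 is the methyl carbon at one end of this chain, and it holds H9 and two other hydrogens. C7, C2 and C8 each carry one hydrogen. C3 also carries one hydrogen, and it is bonded to a further carbon outside the chain. That carbon bears a methylene end and the nitrogen of an acetylamino group.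

The other side of the arrow shows `[CH2:9]=[CH:8]/[CH:2]=[CH:7]\[CH2:3]C(=C)NC(C)=O`. Here C3 holds the former H9 and one other hydrogen, and C9 is a methylene end with two hydrogens. Comparing the two drawings, H9-C3 forms and H9-C9 breaks. In the same step C9-C8 rises to a double bond, C2-C7 rises to a double bond, C8-C2 drops to a single bond and C7-C3 drops to a single bond. The acetylamino part of the molecule is drawn alike on both sides.

The step drawn here, read from left to right, is a [1,5]-sigmatropic hydrogen shift.

What stays to be worked out is the course of the path. In what comes, by bond order is meant the Wiberg bond order in the IAO basis. Unless something else is named, an energy here is an electronic energy at B3LYP-D3(BJ)/def2-SVP in the gas phase and a barrier is counted from the minimum at the reactant end of the path.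

Where does the transition state lie? The transition state lies at 50% of the stretch of the path in which the bonds change.

Is it early, central or late? Early or late is judged here by the bond orders: on average the two forming and breaking bonds have come 51% of their way at the transition state (early under 40%, late over 60%), which makes it central; the place on the way, in per cent of the stretch, is a second measure.

The atoms to look at in the transition state are H9, C9 and C3. 50% of the way along the stretch of the path in which the bonds change, the electronic energy at B3LYP-D3(BJ)/def2-SVP in the gas phase lies 36.8 kcal/mol above the minimum at the reactant end of the path; H9-C3 measures 1.43 Å (bond order 0.46), H9-C9 measures 1.44 Å (0.45).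

How high is the barrier? The climb comes out as a barrier of 36.8 kcal/mol at B3LYP-D3(BJ)/def2-SVP in the gas phase, in electronic energy, above the minimum at the reactant end of the path. Beside it stands a barrier of 39.3 kcal/mol at ωB97M-V/def2-TZVP//B3LYP-D3(BJ)/def2-SVP in the gas phase, in electronic energy, above the minimum at the reactant end of the path.

Next on the path, the bonds to read are again H9-C3 and H9-C9. 98% of the way along the stretch of the path in which the bonds change, the electronic energy at B3LYP-D3(BJ)/def2-SVP in the gas phase lies 18.5 kcal/mol above the minimum at the reactant end of the path; H9-C3 measures 1.11 Å (bond order 0.87), H9-C9 measures 2.04 Å (0.05).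

The path goes on beyond the point at 98% of that stretch: the energy there is still 12.6 kcal/mol above the minimum at the product end of the path. The calculation gives a reaction energy of 5.9 kcal/mol at B3LYP-D3(BJ)/def2-SVP in the gas phase, in electronic energy, between the minima at the two ends of the path.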